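The discussion starts at the reactant end of the path, where two molecules stand as drawn and every bond between them is still to be made. In `C/[N+:1]([O-:5])=[CH:6]/c1ccccc1Cl`, N1 carries a methyl group and a formal positive charge, O5 carries a formal negative charge, and a double bond joins N1 to C6, which holds a hydrogen and a chlorinated phenyl ring. In `FC(F)(F)C[C:4]#[CH:7]`, a triple bond joins C4 to C7; C7 is the terminal carbon, with one hydrogen, and C4 carries a methylene group bonded to a trifluoromethyl group. The whole change, as drawn, is `C/[N+:1]([O-:5])=[CH:6]/c1ccccc1Cl.FC(F)(F)C[C:4]#[CH:7]>>C[N:1]1[O:5][C:4](CC(F)(F)F)=[CH:7][C@H:6]1c1ccccc1Cl`. As drawn, from left to right, this step is a 1,3-dipolar cycloaddition of a nitrone to an alkyne.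

Two bonds form between the molecules: C6-C7 and O5-C4. The drawn product has a ring of five atoms, N1, O5, C4, C7 and C6 in turn. In that ring C4 and C7 are joined by a double bond, and C6 is joined to N1 by a single bond; neither N1 nor O5 carries a formal charge any more. The chlorinated ring stays on C6 and the methylene group stays on C4, so the drawing places these two substituents on the new ring with C7 between them.

What the drawing leaves open is how high the path reaches and where its transition state lies. Throughout, energies are given in electronic energy at B3LYP-D3(BJ)/def2-SVP in the gas phase and a barrier is counted from the complex of the two partners, unless something else is named. Likewise, the bond orders are of Wiberg's kind, in the IAO basis and the charges are IAO charges.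

The atoms to watch are the two pairs C6, C7 and O5, C4. For these pairs, the point at 26% of the stretch of the path in which the bonds change has an electronic energy at B3LYP-D3(BJ)/def2-SVP in the gas phase of 14.9 kcal/mol above the complex of the two partners, with 2.38 Å for C6-C7 (bond order 0.16), 2.26 Å for O5-C4 (0.16).

How high does the path reach? The calculation gives a barrier of 17.9 kcal/mol at B3LYP-D3(BJ)/def2-SVP in the gas phase, in electronic energy, above the complex of the two partners. Beside it stands a barrier of 19.2 kcal/mol at ωB97M-V/def2-TZVP//B3LYP-D3(BJ)/def2-SVP in the gas phase, in electronic energy, above the complex of the two partners.

Where does the transition state lie on the path? 43% of the stretch of the path in which the bonds change lies before the transition state. How far have the two forming bonds changed at that point? At the transition state the two forming bonds stand, on average, at 33% of their change in bond order; under 40% counts as early and over 60% as late, so it is early; the per cent of the stretch measures something else, the place on the way. The path runs in one stage.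

For the same pairs of atoms on the product side of the transition state, the point at 75% of the stretch of the path in which the bonds change has an electronic energy at B3LYP-D3(BJ)/def2-SVP in the gas phase of 0.5 kcal/mol below the complex of the two partners, with 1.78 Å for C6-C7 (bond order 0.79), 1.76 Å for O5-C4 (0.72). The path goes on beyond the point at 75% of that stretch: the energy there is still 36.9 kcal/mol above the minimum at the product end of the path. The calculation finds a -37.4 kcal/mol reaction energy at B3LYP-D3(BJ)/def2-SVP in the gas phase, in electronic energy, between the minima at the two ends of the path.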